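On seeing the structures, the forecaster thought of a cycloaddition in which a five-membered ring supplies four carbon atoms and an alkene supplies two. The reaction as drawn is `CS[c:8]1o[cH:1][cH:6][cH:7]1.O=C(C(F)(F)F)[CH:3]=[CH2:9]>>CS[C@@:8]12O[C@@H:1]([CH:6]=[CH:7]1)[C@H:3](C(=O)C(F)(F)F)[CH2:9]2`. To fix the names, partner A is `CS[c:8]1[cH:7][cH:6][cH:1]o1`, which bears C1, C6, C7 and C8, and partner B is `[CH2:9]=[CH:3]C(=O)C(F)(F)F`, which bears C3 and C9. In partner A the ring oxygen joins C8 and C1, and C8 carries the methylthio group. In partner B the carbon C3 carries the trifluoromethyl ketone, and C9 is the methylene end. Two new bonds are drawn in the product, C8-C9 and C1-C3, and the ring oxygen becomes the bridge of a bicyclic skeleton. In the drawn structures C7-C6 rises to a double bond, while C3-C9, C8-C7 and C1-C6 drop to single bonds. The reacting atoms form a ring of six atoms at the saddle point, and the arrangement is exo with the ketone s-cis.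

The forecaster reasoned that the methylthio group would act as a donor toward the ring carbons. It reasoned that the trifluoromethyl ketone would act as an acceptor and would make the methylene end the most electrophilic site of the alkene. The bond from the sulfur-bearing carbon to that end should therefore be the more developed of the two at the saddle point, and the other new bond was expected to be the longer one. The forecaster argued that sulfur could support positive or radical character at its carbon, which would add to this unevenness, but that argument is probably mistaken, since a leading C8-C9 bond would leave such character on C7 and C1 rather than on C8. For the barrier, the forecaster reasoned that the ring would have to give up its cyclic stabilisation. It reasoned that joining two free molecules into one would add a cost in free energy. The forecaster judged that one bond would be partly made and the other weakly made, and it concluded that the saddle point would lie in the middle of the path.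

The geometry comes before the energies. The optimised saddle point has C8-C9 measuring 1.90 Å at the transition state. For this bond, the forecast of 2.15 Å for C8-C9 was 0.25 Å too long. The second contact is found as C1-C3 measuring 2.42 Å. The forecast of 2.50 Å for C1-C3 was 0.08 Å too long, which counts as a hit. The vibration that carries the system over the saddle point is a single imaginary frequency of 442i cm-1, and within it C8-C9 makes up 77% of the stretching of the two forming bonds in the imaginary mode.

How far the electrons have moved is a separate question. For what comes next, by bond order is meant the Wiberg bond order in the IAO basis, by charge the IAO charge, at B3LYP-D3(BJ)/def2-SVP. In these terms the bond order of C8-C9 at the transition state, 0.57, is larger than that of C1-C3, 0.26. Counted against the product, C8-C9 has covered 59% of the way to its product bond order at the transition state, whereas C1-C3 has covered 28% of the way to its product bond order. Within partner A the carbon skeleton shows a bond order of 1.17 for C8-C7 and a bond order of 1.58 for C7-C6. The two molecules also exchange charge: partner A has given up 0.25 e of charge at the transition state. The frontier orbitals point the same way, because the gap from the HOMO of partner A to the LUMO of partner B at B3LYP-D3(BJ)/def2-SVP, 3.3 eV, is smaller than the gap from the HOMO of partner B to the LUMO of partner A at B3LYP-D3(BJ)/def2-SVP, 7.6 eV. Over both new bonds, on average the two forming bonds stand at 44% of their change in bond order at the transition state. On where the saddle point lies along the path, the blind forecast that the transition state would be central holds: this is a central transition state.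

The energies remain. As a convention, energies are given in free energy (harmonic, 1 M) at ωB97M-V/def2-TZVP//B3LYP-D3(BJ)/def2-SVP in the gas phase, unless something else is named, and a barrier is counted from the separated molecules. A decomposition of the electronic barrier tells what each molecule pays to reach its shape at the saddle point: the 22.6 kcal/mol of electronic energy to distort partner A, the 14.7 kcal/mol of electronic energy to distort partner B and the electronic interaction energy of -27.8 kcal/mol between them add up to the barrier of 9.5 kcal/mol in electronic energy above the separated molecules at B3LYP-D3(BJ)/def2-SVP in the gas phase. Between the two costs, the electronic distortion energy of partner B at B3LYP-D3(BJ)/def2-SVP in the gas phase, 14.7 kcal/mol, is smaller than that of partner A, 22.6 kcal/mol. The surroundings of the same geometries can also be changed. Going from the gas phase to the SMD (solvation model based on density) continuum model of acetonitrile at B3LYP-D3(BJ)/def2-SVP, in electronic energy, moves the barrier, counted from the separated molecules, by 0.7 kcal/mol, which counts as about the same. For the whole step the calculation finds a reaction energy in free energy (harmonic, 1 M) between the separate, relaxed molecules of the two sides at ωB97M-V/def2-TZVP//B3LYP-D3(BJ)/def2-SVP in the gas phase that comes to 1.7 kcal/mol. The climb itself depends on the functional and the basis set: with the saddle point and the minima on both sides kept as optimised at B3LYP-D3(BJ)/def2-SVP, the barrier in free energy (harmonic, 1 M) above the separated molecules in the gas phase comes to 23.3 kcal/mol at B3LYP-D3(BJ)/def2-SVP, 28.3 kcal/mol at B3LYP-D3(BJ)/def2-TZVP, 24.8 kcal/mol at M06-2X/6-31G(d), 26.7 kcal/mol at ωB97X-D/def2-SVP and 28.6 kcal/mol at ωB97M-V/def2-TZVP. Against the value given at the end of that series, the blind forecast of 26.0 kcal/mol for the barrier in free energy (harmonic, 1 M) above the separated molecules at ωB97M-V/def2-TZVP//B3LYP-D3(BJ)/def2-SVP in the gas phase was 2.6 kcal/mol too low.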